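Start with what is drawn. In `Cc1cccc[n:8]1` N8 is a ring nitrogen with a methyl group on the ring carbon next to it. In `C1C[CH:5]([Cl:9])C1` C5 belongs to a four-membered ring and carries Cl9 and one hydrogen, with a methylene on each side. Drawn in full, the step is `Cc1cccc[n:8]1.C1C[CH:5]([Cl:9])C1>>Cc1cccc[n+:8]1[CH:5]1CCC1.[Cl-:9]`. N8-C5 forms and C5-Cl9 breaks. On the right N8 carries a positive charge and Cl9 is a chloride anion. As drawn, from left to right, this step is a Menshutkin-type alkylation of an azine at nitrogen by an alkyl halide.

From these structures one would expect a slow step. A secondary carbon like C5 should be hard for N8 to reach, and the methyl group next to N8 should add to that. The four-membered ring should resist the opening of its angle at C5. Chloride was thought to be only a moderate leaving group. The forecaster reasoned that making charge from neutral partners should cost energy even in a polar medium. The forecaster concluded that the barrier would stand clearly above that of a simple primary carbon. It reasoned that no intermediate would come between the two bond changes, so the path should run in one stage. It expected a weak nucleophile and a moderate leaving group to let C5-Cl9 run ahead of N8-C5. The forecaster pictured the ion pair as lying uphill of the neutral complex, so the transition state should look like the products and come late.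

Now to the calculation. Unless something else is named, an energy here is an electronic energy at B3LYP-D3(BJ)/ma-def2-SVP (with p functions on hydrogen) in a conductor-like polarizable continuum model of acetonitrile, and a barrier is counted from the complex of the two partners; the geometries were optimised in that medium too. By bond order is meant the Wiberg bond order in the IAO basis, by charge the IAO charge.

Watch N8, C5 and Cl9 along the path. 25% into the stretch of the path in which the bonds change, the electronic energy at B3LYP-D3(BJ)/ma-def2-SVP (with p functions on hydrogen) in a conductor-like polarizable continuum model of acetonitrile stands at 18.3 kcal/mol above the complex of the two partners; N8-C5 is 2.57 Å long (bond order 0.09), C5-Cl9 is 2.28 Å long (0.60).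

Where does the transition state lie? The transition state comes at 43% of the stretch of the path in which the bonds change.

What do N8 and Cl9 look like there? 43% into the stretch of the path in which the bonds change, the electronic energy at B3LYP-D3(BJ)/ma-def2-SVP (with p functions on hydrogen) in a conductor-like polarizable continuum model of acetonitrile stands at 21.5 kcal/mol above the complex of the two partners; N8-C5 is 2.37 Å long (bond order 0.24), C5-Cl9 is 2.51 Å long (0.36).

How high is that saddle point? The same geometry carries a barrier of 28.9 kcal/mol in electronic energy above the complex of the two partners at ωB97M-V/def2-TZVP//B3LYP-D3(BJ)/ma-def2-SVP (with p functions on hydrogen) in a conductor-like polarizable continuum model of acetonitrile. The path's own figure is a barrier of 21.5 kcal/mol in electronic energy above the complex of the two partners at B3LYP-D3(BJ)/ma-def2-SVP (with p functions on hydrogen) in a conductor-like polarizable continuum model of acetonitrile. The blind forecast of 30.0 kcal/mol for the barrier in electronic energy above the complex of the two partners at B3LYP-D3(BJ)/ma-def2-SVP (with p functions on hydrogen) in a conductor-like polarizable continuum model of acetonitrile came out 8.5 kcal/mol too high.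

The blind forecast that the transition state would be late does not hold: judged by how far the bond changes have come at the transition state, 43% on average (under 40% early, over 60% late), the transition state is central; the per cent of the stretch says where it lies on the way, which is another measure.

Do N8-C5 and C5-Cl9 change together or one after the other? C5-Cl9 reaches half of its change at 35% of the stretch of the path in which the bonds change, and N8-C5 reaches half of its change at 63% of that stretch. As for the sequence, the blind forecast that C5-Cl9 would change before N8-C5 along the path holds: along the path N8-C5 lags behind C5-Cl9.

The forecast that the path would run in one stage holds: the path runs in one stage.

Further on, look again at N8 and Cl9. 73% into the stretch of the path in which the bonds change, the electronic energy at B3LYP-D3(BJ)/ma-def2-SVP (with p functions on hydrogen) in a conductor-like polarizable continuum model of acetonitrile stands at 12.1 kcal/mol above the complex of the two partners; N8-C5 is 2.01 Å long (bond order 0.59), C5-Cl9 is 2.87 Å long (0.07). The point at 73% of that stretch is not the path's end: its energy stands 30.8 kcal/mol above the minimum at the product end of the path. The step carries a -18.7 kcal/mol reaction energy in electronic energy between the minima at the two ends of the path at B3LYP-D3(BJ)/ma-def2-SVP (with p functions on hydrogen) in a conductor-like polarizable continuum model of acetonitrile. The forecast that the ion pair would lie uphill of the neutral complex does not hold at this level. On the same geometries the more reliable ωB97M-V/def2-TZVP gives this step a reaction energy of -11.0 kcal/mol.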